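Notes to self: azide plus alkene. Start with what sits on the reacting atoms. The azide `N#CC[N:7]=[N+:5]=[N-:6]` is a chain of three nitrogens, N7, N5 and N6. N7 carries a cyanomethyl group, a methylene with a cyano group on it. N5 stands in the middle with a formal plus charge, and N6 is the bare end with a formal minus charge. The alkene `C[C:2](C#N)=[CH2:9]` has two different ends. C2 carries a methyl group and a cyano group, and C9 is a methylene end with two hydrogens.

The whole reaction as drawn: `N#CC[N:7]=[N+:5]=[N-:6].C[C:2](C#N)=[CH2:9]>>C[C@:2]1(C#N)[N:6]=[N:5][N:7](CC#N)[CH2:9]1`.

Now go through the product atom by atom. C9 is bonded to N7, and C2 is bonded to N6. That gives a five-membered ring running C2, N6, N5, N7, C9 and back to C2. So the substituted nitrogen of the azide takes the methylene end of the alkene, and the bare nitrogen takes the carbon with the two groups. Two bonds form, both between the two molecules. Nothing leaves: every atom of both reactants is in the product, and each hydrogen stays on its carbon. The drawing of the product has no formal charges. N7 has three single bonds, to C9, to N5 and to the cyanomethyl carbon. The one double bond in the ring lies between N5 and N6. C2 ends up with four different groups on it, methyl, cyano, N6 and C9, and the drawing gives it one configuration. Both cyano groups come through as drawn, one on C2 and the other on the methylene at N7. At the saddle point the reacting atoms form a ring of five atoms. How high is the barrier of this step?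

Each number in a solvent rests on single points at the gas-phase geometries, in electronic energy at B3LYP-D3(BJ)/def2-SVP, and is set against the gas phase; the barrier is counted from the complex of the two partners; up to 0.5 kcal/mol counts as about the same. The calculation gives a barrier of 18.9 kcal/mol in the gas phase. In acetonitrile the conductor-like model lowers the barrier by 0.9 kcal/mol and SMD lowers it by 1.6 kcal/mol. In toluene the conductor-like model lowers the barrier by 0.4 kcal/mol and SMD lowers it by 0.9 kcal/mol: the first counts as about the same as in the gas phase. Between the two solvents in the conductor-like model the barrier differs by 0.5 kcal/mol, which counts as about the same. Charges are IAO charges. The labelled atoms are the azide nitrogens N7, N5 and N6 and the alkene carbons C2 and C9: N7-C9 forms, N6-C2 forms, N7-N5 drops to a single bond and C9-C2 drops to a single bond. At the transition state the labelled atoms bear 0.27 e less charge, signs aside, than at the reactant end of the path. Of every 100 steps computed alike whose labelled atoms bear over 0.10 e less charge, signs aside, at the transition state, acetonitrile in the conductor-like model lowers the barrier in 31, leaves it about the same in 36 and raises it in 33: this step is one of the 31 with the lower barrier; in SMD acetonitrile lowers this step's barrier.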